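Let us put the step on the board: `CC(=O)c1cc[c:2]([S@@+:4]([CH2-:9])[CH2:5][CH3:8])cc1>>CC(=O)c1cc[c:2]([S:4][CH3:9])cc1.[CH2:5]=[CH2:8]`. Sulfur S4 carries a formal positive charge and three groups: the methylene end C9 with its formal negative charge, an ethyl chain bound through C5, and an aryl ring bound through C2. H8 is bonded to C8, the outer carbon of the ethyl chain. H8-C9 forms, H8-C8 breaks and C5-S4 breaks, so ethylene leaves. Our one change is the aryl group on S4, an atom that gives up a bond in this step. In the 4-acetylphenyl member the acetyl group stands para to the ring carbon on S4. The other partner is `[CH2-][S@@+](CC)c1ccccc1OC`, the 2-methoxyphenyl member, with its methoxy group ortho to that ring carbon.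

The forecaster reasoned that the acetyl group would pull density from sulfur and settle the ylide deeper in its well. It expected the charge separation to dissolve at the transition state. That loss should raise the barrier measured from the reactant. The forecaster thought that the methoxy group would push density toward sulfur and make C9 more basic. H8 should then come off more readily. The forecaster concluded that the 2-methoxyphenyl member would have the lower barrier. It also expected substituent effects passing through an aryl sulfonium to be modest.

Here the level is ωB97M-V/def2-TZVP//B3LYP-D3(BJ)/def2-SVP in the gas phase, energies are told in electronic energy and a barrier is measured from the reactant at its lowest located minimum, save where something else is named. Which member has the lower barrier? The blind forecast that the 2-methoxyphenyl member would have the lower barrier does not hold: the barrier in electronic energy above the reactant at its lowest located minimum at ωB97M-V/def2-TZVP//B3LYP-D3(BJ)/def2-SVP in the gas phase for the 4-acetylphenyl member, 20.2 kcal/mol, is lower than that for the 2-methoxyphenyl member, 21.5 kcal/mol. For the size of the gap, the blind forecast of 1.5 kcal/mol for the gap by which the 2-methoxyphenyl member would lie below the other, both barriers taken in electronic energy above the reactant at its lowest located minimum at ωB97M-V/def2-TZVP//B3LYP-D3(BJ)/def2-SVP in the gas phase, came out 2.8 kcal/mol too large. Written as one difference, the barrier in electronic energy above the reactant at its lowest located minimum at ωB97M-V/def2-TZVP//B3LYP-D3(BJ)/def2-SVP in the gas phase of the 4-acetylphenyl member lies 1.3 kcal/mol below that of the 2-methoxyphenyl member.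

Now we go to the two transition states. The changed ring stands on S4. The next bond to ask about is C5-S4. The bond orders are of Wiberg's kind, in the IAO basis and the charges are IAO charges, at B3LYP-D3(BJ)/def2-SVP. The share of its change in bond order that C5-S4 has made at the transition state of the 4-acetylphenyl member, 48%, is smaller than that at the transition state of the 2-methoxyphenyl member, 54%.

We set the other two bonds against it, member by member. At the transition state of the 4-acetylphenyl member, C5-S4 is further along than H8-C9, and at the transition state of the 4-acetylphenyl member, C5-S4 is further along than H8-C8. H8-C8 and H8-C9 are about equally far along at the transition state of the 4-acetylphenyl member. Turning to the methoxy ring, at the transition state of the 2-methoxyphenyl member, C5-S4 is further along than H8-C9, and C5-S4 is further along than H8-C8 at the transition state of the 2-methoxyphenyl member. H8-C8 and H8-C9 are about equally far along at the transition state of the 2-methoxyphenyl member.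

The two members are about the same in the share of its change in bond order that H8-C9 has made, the share of its change in bond order that H8-C8 has made, the charge on H8, the charge on C8, the charge on S4 and the charge on C9, all at the transition state. At C5 the calculation finds a charge of -0.33 e on C5 at the transition state of the 4-acetylphenyl member and a charge of -0.31 e on C5 at the transition state of the 2-methoxyphenyl member. The transition state is early in both members.

At the end of the step, the reaction energy in electronic energy between the separate, relaxed molecules of the two sides at ωB97M-V/def2-TZVP//B3LYP-D3(BJ)/def2-SVP in the gas phase for the 2-methoxyphenyl member, -25.3 kcal/mol, is higher than that for the 4-acetylphenyl member, -27.6 kcal/mol. Finally we return to the barriers: the barrier in electronic energy above the reactant at its lowest located minimum at B3LYP-D3(BJ)/def2-SVP in the gas phase for the 2-methoxyphenyl member, 12.5 kcal/mol, and that for the 4-acetylphenyl member, 11.7 kcal/mol, are about the same.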